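Let's start at the board with the ring and read it atom by atom. The reaction as drawn is `COC[C@:7]1(C)[CH:1]=[CH:5][CH2:6][S:4]1(=O)=O>>COC/[C:7](C)=[CH:1]\[CH:5]=[CH2:6].O=[S:4]=O`. C7 carries a methyl group and a methoxymethyl group, and it is bonded to S4 and to C1. C6, on the other side of the sulfur, is a methylene bonded to S4 and to C5. S4 carries two oxygens, and C1 and C5 share the one double bond of the ring. Counting round C7, C1, C5, C6 and S4, we have a ring of five atoms.

As drawn, from left to right, this step is a cheletropic loss of sulfur dioxide from a 3-sulfolene to a diene.

On the right-hand side the sulfur has gone off with its two oxygens, so C7-S4 and C6-S4 both break. C7-C1 rises to a double bond, C5-C6 rises to a double bond, and C1-C5 drops to a single bond. The methyl and methoxymethyl groups stay on C7.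

We look at the saddle point between these two sides, and it and the minima on both sides are optimised at B3LYP-D3(BJ)/def2-SVP. How high does that saddle point lie above the reactant? What does the reaction energy come to? And how much do these numbers differ when the same geometries go to other levels as single points?

From here on, what follows is electronic energy at B3LYP-D3(BJ)/def2-SVP in the gas phase wherever nothing else is named, with each barrier counted from the reactant at its lowest located minimum. For the height of the saddle point, the calculation gives a 25.5 kcal/mol barrier in electronic energy above the reactant at its lowest located minimum at B3LYP-D3(BJ)/def2-SVP in the gas phase. For the step as a whole we find a reaction energy in electronic energy between the separate, relaxed molecules of the two sides at B3LYP-D3(BJ)/def2-SVP in the gas phase that comes to 10.9 kcal/mol.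

Now we keep these geometries and take B3LYP/6-31G(d) as a single point. The saddle point then comes with a 27.8 kcal/mol barrier in electronic energy above the reactant at its lowest located minimum at B3LYP/6-31G(d)//B3LYP-D3(BJ)/def2-SVP in the gas phase. The step as a whole comes with a reaction energy in electronic energy between the separate, relaxed molecules of the two sides at B3LYP/6-31G(d)//B3LYP-D3(BJ)/def2-SVP in the gas phase that comes to 2.8 kcal/mol. Set against the starting level, in electronic energy in the gas phase, the change from B3LYP-D3(BJ)/def2-SVP to B3LYP/6-31G(d)//B3LYP-D3(BJ)/def2-SVP raises the barrier, counted from the reactant at its lowest located minimum, by 2.3 kcal/mol.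

Next on the same geometries is PBE0-D3(BJ)/def2-TZVP. The saddle point now carries a 37.1 kcal/mol barrier in electronic energy above the reactant at its lowest located minimum at PBE0-D3(BJ)/def2-TZVP//B3LYP-D3(BJ)/def2-SVP in the gas phase. The step as a whole carries a reaction energy in electronic energy between the separate, relaxed molecules of the two sides at PBE0-D3(BJ)/def2-TZVP//B3LYP-D3(BJ)/def2-SVP in the gas phase that comes to 23.5 kcal/mol. Set against the starting level once again, in electronic energy in the gas phase, the change from B3LYP-D3(BJ)/def2-SVP to PBE0-D3(BJ)/def2-TZVP//B3LYP-D3(BJ)/def2-SVP raises the barrier, counted from the reactant at its lowest located minimum, by 11.6 kcal/mol.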